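How high is the climb that stitches these two molecules into one ring? Here is the reaction as drawn: `C=C/[CH:8]=[N+:1](/C)[CH2-:3].CS[C:2]#[C:4]C>>C=C[C@H:8]1[N:1](C)[CH2:3][C:2](SC)=[C:4]1C`. The step drawn here, read from left to right, is a 1,3-dipolar cycloaddition of an azomethine ylide to an alkyne. Partner A is `C=C/[CH:8]=[N+:1](\[CH2-:3])C`, which bears N1, C3 and C8, and partner B is `C[C:4]#[C:2]SC`, which bears C2 and C4.

I start with the atoms. In partner A, C8 carries a vinyl group and one hydrogen, and it is drawn double to N1. N1 bears a methyl group and a formal plus charge. C3 is a methylene end with a formal minus charge, joined to N1. In partner B, a triple bond joins C2 and C4. C2 carries the methylthio group and C4 carries a methyl group.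

Now the bookkeeping. Two bonds form: C8-C4 and C3-C2. C8-N1 drops to a single bond. C4-C2 drops to a double bond. N1-C3 is drawn single on both sides, and I leave that bond to the calculation. The product has a ring of five atoms: N1, C3, C2, C4 and C8. Each group stays on its atom, and the vinyl group stands on the new ring at C8.

Three questions stand open. Where on the path does the saddle point lie? Which partner gives electrons? What does it cost to bend each partner into shape?

I take the geometry now. The saddle point has 2.59 Å for C8-C4 and 2.37 Å for C3-C2 at the transition state. The finished ring has C8-C4 measuring 1.52 Å at the product end of the path and C3-C2 measuring 1.51 Å.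

Lengths need bond orders beside them. Charges are IAO charges and bond orders are Wiberg bond orders in the IAO basis, at B3LYP-D3(BJ)/def2-SVP. The two new bonds stand at C8-C4 with a bond order of 0.17 at the transition state and C3-C2 with a bond order of 0.24. Among the bonds of the two partners I find C8-N1 with a bond order of 1.28, C4-C2 with a bond order of 2.46 and N1-C3 with a bond order of 1.34. On average the two forming bonds stand at 20% of their change in bond order. That places the saddle point: the saddle point is early, and the path runs in one stage.

On to the electrons. I look at the frontier orbitals of both partners. The gap from the HOMO of partner A to the LUMO of partner B at B3LYP-D3(BJ)/def2-SVP, 4.4 eV, is smaller than the gap from the HOMO of partner B to the LUMO of partner A at B3LYP-D3(BJ)/def2-SVP, 4.9 eV. The charges at the saddle point settle the direction: partner A has given up 0.15 e of charge at the transition state, and partner B has taken up 0.15 e of charge at the transition state.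

Energies come next. Read every energy as free energy (low modes after Grimme, 1 M) at ωB97M-V/def2-TZVP on geometries from B3LYP-D3(BJ)/def2-SVP in the gas phase unless the sentence names something else, and every barrier as measured from the complex of the two partners. I begin with the cost of bending. The electronic distortion energy of partner B at B3LYP-D3(BJ)/def2-SVP in the gas phase, 8.3 kcal/mol, is larger than that of partner A, 5.6 kcal/mol. Against that stands an electronic interaction energy of -17.2 kcal/mol between the two distorted partners at the transition state at B3LYP-D3(BJ)/def2-SVP in the gas phase.

Back to the climb. The calculation gives a 7.9 kcal/mol barrier above the complex of the two partners, in free energy (low modes after Grimme, 1 M) at ωB97M-V/def2-TZVP//B3LYP-D3(BJ)/def2-SVP in the gas phase. The step ends at a reaction energy of -70.1 kcal/mol between the minima at the two ends of the path, in free energy (low modes after Grimme, 1 M) at ωB97M-V/def2-TZVP//B3LYP-D3(BJ)/def2-SVP in the gas phase.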